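The question is which way round `FC(F)C#[N+][S-]` adds across the double bond of `CCC=C(C)C`, and what sets the two orientations apart at their transition states.

Begin with the groups as drawn. In `FC(F)[C:2]#[N+:9][S-:4]` the two reacting ends are C2 and S4, linked through N9. C2 carries the difluoromethyl group, S4 carries a formal negative charge and no further group, and N9 carries a formal positive charge. In `CC[CH:1]=[C:5](C)C` the double bond joins C1 and C5. C1 carries one hydrogen and an ethyl group, and C5 carries two methyl groups. The two ends of the double bond bear different groups, and the two reacting ends of the other molecule are different atoms. Two orientations result.

The first is the methyl-bearing carbon at carbon path, `FC(F)[C:2]#[N+:9][S-:4].CC[CH:1]=[C:5](C)C>>CC[C@@H:1]1[S:4][N:9]=[C:2](C(F)F)[C:5]1(C)C`. Here C2-C5 and S4-C1 form, C2-N9 drops to a double bond and C5-C1 drops to a single bond. The product `CC[C@@H]1SN=C(C(F)F)C1(C)C` has sulfur on the carbon with the ethyl group, while the carbon with the two methyl groups stands beside the carbon with the difluoromethyl group.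

The second is the methyl-bearing carbon at sulfur path, `FC(F)[C:2]#[N+:9][S-:4].CC[CH:1]=[C:5](C)C>>CC[C@@H:1]1[C:2](C(F)F)=[N:9][S:4][C:5]1(C)C`. Here C2-C1 and S4-C5 form, C2-N9 drops to a double bond and C1-C5 drops to a single bond. The product `CC[C@@H]1C(C(F)F)=NSC1(C)C` has sulfur on the carbon with the two methyl groups, while the carbon with the ethyl group stands beside the carbon with the difluoromethyl group. Each product has a five-membered ring.

Three things are open. How far have the new bonds come at each transition state? How high is each barrier? Does either path stand apart from the other in the way its two bonds form?

Take the bonds path by path. The bond orders are of Wiberg's kind, in the IAO basis, at B3LYP-D3(BJ)/def2-SVP. On the path that joins C5 to C2, the calculation finds that C2-C5 stands at 27% of its change in bond order at the transition state of the methyl-bearing carbon at carbon path, and that S4-C1 stands at 22% of its change in bond order. On the path that joins C1 to C2, the optimised structure shows that C2-C1 stands at 29% of its change in bond order at the transition state of the methyl-bearing carbon at sulfur path, and that S4-C5 stands at 19% of its change in bond order.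

Now the energies, for which the level is ωB97M-V/def2-TZVP//B3LYP-D3(BJ)/def2-SVP in the gas phase and the energies are given in electronic energy, unless something else is named; a barrier is counted from the separated molecules. Set side by side in the calculation, the barrier in electronic energy above the separated molecules at ωB97M-V/def2-TZVP//B3LYP-D3(BJ)/def2-SVP in the gas phase on the methyl-bearing carbon at sulfur path, 7.0 kcal/mol, and that on the methyl-bearing carbon at carbon path, 7.9 kcal/mol, are about the same. Written as a gap, the barrier in electronic energy above the separated molecules at ωB97M-V/def2-TZVP//B3LYP-D3(BJ)/def2-SVP in the gas phase of the methyl-bearing carbon at carbon path and that of the methyl-bearing carbon at sulfur path lie 0.9 kcal/mol apart, which counts as about the same. For the verdict, the methyl-bearing carbon at sulfur path and the methyl-bearing carbon at carbon path lie too close to name a winner.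

What of the transition states themselves? Where do they stand along the reaction? The transition state is early in both paths. How do the two compare in the mean progress of their new bonds? The mean share of their change in bond order that the two forming bonds have made at the transition state of the methyl-bearing carbon at sulfur path, 24%, and that at the transition state of the methyl-bearing carbon at carbon path, 24%, are about the same. And how evenly do the two new bonds share that progress? The synchronicity at the transition state of the methyl-bearing carbon at carbon path, 0.89, is larger than that at the transition state of the methyl-bearing carbon at sulfur path, 0.79.

The product side comes next, with the two ring isomers set against each other: the reaction energy in electronic energy between the separate, relaxed molecules of the two sides at ωB97M-V/def2-TZVP//B3LYP-D3(BJ)/def2-SVP in the gas phase on the methyl-bearing carbon at sulfur path, -60.7 kcal/mol, and that on the methyl-bearing carbon at carbon path, -60.9 kcal/mol, are about the same. The last comparison returns to the barriers, now as computed with the method of the geometries: the barrier in electronic energy above the separated molecules at B3LYP-D3(BJ)/def2-SVP in the gas phase on the methyl-bearing carbon at sulfur path, 0.6 kcal/mol, and that on the methyl-bearing carbon at carbon path, 1.5 kcal/mol, are about the same.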